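Question: in the step `CC(=O)[C:8]#[N+:9][O-:2].C[C:7](c1ncco1)=[S:5]>>CC(=O)[C:8]1=[N:9][O:2][C@:7](C)(c2ncco2)[S:5]1`, what is each molecule, and which bonds between the labelled atoms are new or gone on the product side?

Answer: in `CC(=O)[C:8]#[N+:9][O-:2]` an acetyl group sits on C8, the carbon end of the chain C8, N9, O2; in `C[C:7](=[S:5])c1ncco1` a methyl group and an oxazole ring, joined through its carbon between nitrogen and oxygen, sit on C7, the carbon doubly bound to S5. The step drawn here, read from left to right, is a 1,3-dipolar cycloaddition of a nitrile oxide to a thiocarbonyl group.

In the nitrile oxide, C8 and N9 share a triple bond and N9 is joined to O2 by a single bond; N9 carries a formal plus charge and O2 a formal minus charge. The thiocarbonyl partner is a thioketone, with S5 as its sulfur. The product is one molecule, built around a five-membered ring that runs C8, N9, O2, C7, S5 and back to C8. Two bonds are new: C8-S5 and O2-C7. Of the bonds between labelled atoms on the left, none is gone from the product; changes of order stand in their place. C8-N9, triple on the left, is drawn as a double bond on the right, and S5-C7 drops to a single bond. In the product N9 and O2 bear formal charges of zero. C7 now bears four different groups and is drawn as a stereocentre of one configuration.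

The class is one in which two molecules become one; geometries, harmonic frequencies and energies are all computed at B3LYP-D3(BJ)/def2-SVP in the gas phase; the two reaction energies told here are taken between the separate, relaxed molecules of the two sides, as the product side's energy less the reactant side's; free energies are for ideal gases at 298.15 K, each species at 1 atm. A correction of +16.4 kcal/mol leads from this step's reaction energy of -38.1 kcal/mol in electronic energy to -21.7 kcal/mol in free energy. Two molecules end as one, so free motion has turned into vibration: the entropy term alone comes to +14.6 kcal/mol; the remaining +1.8 kcal/mol of the correction comes from zero-point energy and thermal enthalpy. Class aside, over 22,021 computed steps in which two molecules become one, none larger than 28 non-hydrogen atoms, the middle one of the corrections is +18.1 kcal/mol; four in five stay between +16.1 kcal/mol and +19.7 kcal/mol; without a class to go by, the estimate is the electronic reaction energy plus 18.1 kcal/mol, give or take 2.0 kcal/mol. The margin is too narrow for some kinds of joining, though, whose correction is only about 15 kcal/mol. Narrowed to this class (71 counted steps) the median correction is +16.5 kcal/mol and four in five fall between +15.3 kcal/mol and +18.0 kcal/mol; the step told here stands inside that range. With the class known, add 16.5 kcal/mol to a further step's electronic reaction energy to get the one in free energy, with a margin of 1.5 kcal/mol, as far as that range reaches from the median; the two margins come from how far the corrections scatter; the error of the level itself is in neither. Here the rule by the count of molecules yields -20.0 kcal/mol and the calculation -21.7 kcal/mol: a gap of 1.7 kcal/mol, inside that rule's margin of 2.0 kcal/mol. The class's rule, worked likewise: -38.1 kcal/mol plus 16.5 kcal/mol gives -21.6 kcal/mol, 0.1 kcal/mol from the computed -21.7 kcal/mol, inside the class's margin of 1.5 kcal/mol; on this step the class's rule is the closer of the two. On the same geometries the more reliable ωB97M-V/def2-TZVP gives this step an electronic reaction energy of -47.5 kcal/mol.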